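Before any number, I look at what hangs on the atoms that have to react. The reaction as drawn is `Fc1cccc([N:7]=[N+:4]=[N-:8])c1.C/[CH:5]=[CH:2]/[N+](=O)[O-]>>C[C@H:5]1[N:8]=[N:4][N:7](c2cccc(F)c2)[C@@H:2]1[N+](=O)[O-]`. On the azide, N7 is the nitrogen that carries the aromatic ring, and that ring has a fluorine meta to the azide. N4 stands in the middle of the chain, and N8 is its bare end. On the alkene, C2 carries the nitro group and C5 carries the methyl group, and each of these two carbons keeps one hydrogen. The two alkene carbons differ, and the two ends of the azide differ too. In the product as drawn, the aryl-bearing N7 is joined to the nitro carbon C2, and the bare N8 is joined to the methyl carbon C5.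

As drawn, from left to right, this step is a 1,3-dipolar cycloaddition of an azide to an alkene. Two bonds form, N7-C2 and N8-C5, and the product has a five-membered ring made of C2, C5, N8, N4 and N7. N7-N4 drops to a single bond. C2-C5 drops to a single bond. The aromatic ring stays on N7, the nitro group on C2 and the methyl group on C5.

The saddle point, where N7, N4, N8, C5 and C2 form a ring of five atoms, was located at B3LYP-D3(BJ)/def2-SVP in the gas phase, along with the minima on both sides. Every other level here is a single-point energy on those structures. For anyone planning this reaction, two things stay open. How high is the barrier? And how far does that number shift from one level to another? The level is B3LYP-D3(BJ)/def2-SVP in the gas phase, the energies are given in electronic energy and a barrier is counted from the separated molecules, unless something else is named.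

Take the three other levels in turn. To begin the round, in electronic energy in the gas phase, the change from B3LYP-D3(BJ)/def2-SVP to M06-2X/def2-TZVP//B3LYP-D3(BJ)/def2-SVP raises the barrier, counted from the separated molecules, by 8.9 kcal/mol. Next in line, in electronic energy in the gas phase, the change from B3LYP-D3(BJ)/def2-SVP to PBE0-D3(BJ)/def2-TZVP//B3LYP-D3(BJ)/def2-SVP raises the barrier, counted from the separated molecules, by 3.4 kcal/mol. For the third of them, in electronic energy in the gas phase, the change from B3LYP-D3(BJ)/def2-SVP to ωB97X-D/6-311+G(d,p)//B3LYP-D3(BJ)/def2-SVP raises the barrier, counted from the separated molecules, by 5.5 kcal/mol.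

With the shifts in hand, what are the barriers themselves? The starting figure from the calculation is a 12.8 kcal/mol barrier at B3LYP-D3(BJ)/def2-SVP in the gas phase, in electronic energy, above the separated molecules. Taking the levels in the same order, the step then shows a 21.7 kcal/mol barrier at M06-2X/def2-TZVP//B3LYP-D3(BJ)/def2-SVP in the gas phase, in electronic energy, above the separated molecules. Next comes a 16.2 kcal/mol barrier at PBE0-D3(BJ)/def2-TZVP//B3LYP-D3(BJ)/def2-SVP in the gas phase, in electronic energy, above the separated molecules. The third entry is an 18.3 kcal/mol barrier at ωB97X-D/6-311+G(d,p)//B3LYP-D3(BJ)/def2-SVP in the gas phase, in electronic energy, above the separated molecules.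

The other end of the path is the product with its new ring. What is the energy change from the two starting molecules to that product? The calculation arrives at a reaction energy of -27.7 kcal/mol at B3LYP-D3(BJ)/def2-SVP in the gas phase, in electronic energy, between the separate, relaxed molecules of the two sides. In the same order of levels, the step then shows a reaction energy of -27.6 kcal/mol at M06-2X/def2-TZVP//B3LYP-D3(BJ)/def2-SVP in the gas phase, in electronic energy, between the separate, relaxed molecules of the two sides. Next comes a reaction energy of -30.0 kcal/mol at PBE0-D3(BJ)/def2-TZVP//B3LYP-D3(BJ)/def2-SVP in the gas phase, in electronic energy, between the separate, relaxed molecules of the two sides. The final entry is a reaction energy of -31.6 kcal/mol at ωB97X-D/6-311+G(d,p)//B3LYP-D3(BJ)/def2-SVP in the gas phase, in electronic energy, between the separate, relaxed molecules of the two sides.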